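I begin at the reactant end. Two separate molecules stand there, and nothing has changed yet. The reaction as drawn is `C[c:2]1[n:11][n:1][cH:4][n:6][n:9]1.COC[C:5]#[CH:7]>>COC[C:5]1=[CH:7][C@H:4]2[N:1]=[N:11][C@:2]1(C)[N:9]=[N:6]2`.

As drawn, from left to right, this step is a Diels-Alder reaction of an azine with an alkyne.

I read the left side atom by atom. The azine ring has six atoms, four of them nitrogen. C2 carries the methyl group. C4 carries a hydrogen. Two nitrogen atoms lie between them on each side of the ring: N11 and N1 on one side, N9 and N6 on the other. The alkyne has two carbon atoms to offer. C5 carries the methoxymethyl group, and C7 carries a hydrogen.

Now I read the right side. C2-C5 is a new bond, and C4-C7 is a new bond, so two bonds form. The methyl-bearing carbon meets the carbon with the methoxymethyl group. The two hydrogen-bearing carbons meet each other. C5-C7 is triple on the left and double on the right. C2-N9, C2-N11, N1-C4 and N6-C4 each drop to a single bond. N9-N6 and N11-N1 gain double-bond character. Three bridges now link C2 and C4: C5 and C7, N1 and N11, N6 and N9. I commit to that reading of the drawing and move on to the path.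

I fix my terms here: unless something else is named, barriers are counted from the complex of the two partners and given in electronic energy, in the gas phase, at B3LYP-D3(BJ)/def2-SVP. Also, by bond order is meant the Wiberg bond order in the IAO basis.

The atoms to watch are C2 and C5, and C4 and C7. In the calculation, 24% into the stretch of the path in which the bonds change, the electronic energy at B3LYP-D3(BJ)/def2-SVP in the gas phase stands at 18.9 kcal/mol above the complex of the two partners; C2-C5 is 2.49 Å long (bond order 0.13), C4-C7 is 2.31 Å long (0.16).

Where does the transition state lie? On the computed path, the transition state comes at 41% of the stretch of the path in which the bonds change.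

How far have the two forming bonds come there? Early or late is judged here by the bond orders: on average the two forming bonds have come 30% of their way at the transition state (early under 40%, late over 60%), which makes it early; the place on the way, in per cent of the stretch, is a second measure.

How high is the climb to that point? The calculation gives a 21.9 kcal/mol barrier in electronic energy above the complex of the two partners at B3LYP-D3(BJ)/def2-SVP in the gas phase. Beside it stands a 24.2 kcal/mol barrier in electronic energy above the complex of the two partners at ωB97M-V/def2-TZVP//B3LYP-D3(BJ)/def2-SVP in the gas phase.

I note the shape of the path. Along the path the bonds change in one stage.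

I go on along the path and look at C2-C5 and C4-C7 again. The computed structure has this: 74% into the stretch of the path in which the bonds change, the electronic energy at B3LYP-D3(BJ)/def2-SVP in the gas phase stands at 0.2 kcal/mol below the complex of the two partners; C2-C5 is 1.95 Å long (bond order 0.70), C4-C7 is 1.68 Å long (0.85).

The path goes on beyond the point at 74% of that stretch: the energy there is still 33.4 kcal/mol above the minimum at the product end of the path. For the whole step I get a reaction energy that comes to -33.6 kcal/mol in electronic energy between the minima at the two ends of the path at B3LYP-D3(BJ)/def2-SVP in the gas phase.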